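`C[N-:7][N+:5]#[C:3]C(F)(F)F.COC[C:9]#[CH:2]`

The bonds change in a ring of five atoms: C3, N5 and N7 from one partner, C2 and C9 from the other. The three-atom partner is `C[N-:7][N+:5]#[C:3]C(F)(F)F`. In it C3 bears the trifluoromethyl group and is drawn with a triple bond to N5, which carries the formal positive charge. N7 carries the formal negative charge and a methyl group. The two-atom partner is `COC[C:9]#[CH:2]`, an alkyne in which C2 is the terminal carbon with its hydrogen and C9 bears the methoxymethyl group.

The product is `COC[c:9]1[c:3](C(F)(F)F)[n:5][n:7](C)[cH:2]1`, a five-membered ring with two adjacent nitrogen atoms. Reading the two sides against each other gives the list of changes. C3-C9 forms. N7-C2 forms. The trifluoromethyl group and the methoxymethyl group end up on neighbouring ring carbons, and the methyl-bearing nitrogen sits next to the carbon that keeps its hydrogen. The drawn triple bonds of both partners are gone in the product.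

What remains open is put as questions. Where do the four end atoms stand at the start of the stretch in which the bonds change, and what is the energy there? How high is the barrier? Where on the path does the transition state lie? How do the two new bonds compare at that place? Does the path have an intermediate stop?

Two conventions come in ahead of the numbers. On energies, what follows is electronic energy at B3LYP-D3(BJ)/def2-SVP in the gas phase wherever nothing else is named, with each barrier counted from the complex of the two partners. On bonding, bond orders are Wiberg bond orders in the IAO basis.

The place to look at the reactant end is the pair of gaps across the ring, between C3 and C9 and between N7 and C2. In the calculation, 2% into the stretch of the path in which the bonds change, the electronic energy at B3LYP-D3(BJ)/def2-SVP in the gas phase stands at 6.3 kcal/mol above the complex of the two partners; C3-C9 is 2.61 Å long (bond order 0.07), N7-C2 is 2.64 Å long (0.07).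

Next comes the top of the path. The computed saddle point stands for a barrier of 8.4 kcal/mol in electronic energy above the complex of the two partners at B3LYP-D3(BJ)/def2-SVP in the gas phase. On the same geometry, the second level yields a barrier of 10.8 kcal/mol in electronic energy above the complex of the two partners at ωB97M-V/def2-TZVP//B3LYP-D3(BJ)/def2-SVP in the gas phase.

Where does this top lie? Along the computed path, the transition state lies at 22% of the stretch of the path in which the bonds change. As a verdict on its character, judged by how far the bond changes have come, the transition state is early.

Which of the two new bonds has come further at that place? According to the bond orders, at the transition state, C3-C9 and N7-C2 are about equally far along.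

Is there a stop on the way to the ring? In the computed profile, the path has a single stage.

What is left is the product side. The same two contacts are the thing to watch, now with the ring closing around them, and the energy is to be read against the complex again. On that side of the path, 75% into the stretch of the path in which the bonds change, the electronic energy at B3LYP-D3(BJ)/def2-SVP in the gas phase stands at 51.0 kcal/mol below the complex of the two partners; C3-C9 is 1.64 Å long (bond order 1.03), N7-C2 is 1.73 Å long (0.94).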